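Look first at what sits on the reacting atoms. In the diene `[CH2:2]=[CH:1]/[CH:4]=[CH:6]/OC`, C6 carries a methoxy group, C4 and C1 are the inner carbons, and C2 is a plain methylene end. In `[CH2:7]=[CH:3]C(N)=O`, C3 carries the amide group and C7 is again a methylene end. What has to happen? C2-C7 forms and C6-C3 forms, so a six-membered ring closes, with methoxy and amide groups on neighbouring ring carbons in `CO[C@@H:6]1[CH:4]=[CH:1][CH2:2][CH2:7][C@@H:3]1C(N)=O`. C2-C1 drops to a single bond, C4-C6 drops to a single bond, C7-C3 drops to a single bond, and C1-C4 rises to a double bond. The reacting atoms form a ring of six atoms at the saddle point, endo, with the diene s-cis.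

How high would you put the climb from the drawings alone? The forecaster reasoned that the methoxy oxygen feeds its lone pair into the diene. It reasoned that the amide carbonyl pulls density out of the alkene. A pairing of that sort should give a barrier below that of an unactivated cycloaddition. For the reaction energy the forecaster argued that two pi bonds are traded for two sigma bonds, and it expected a strong release of energy.

Now you need a convention: energies are given in electronic energy at ωB97M-V/def2-TZVP//B3LYP-D3(BJ)/def2-SVP in the gas phase, unless something else is named, and a barrier is counted from the separated molecules. On that footing the saddle point shows a barrier of 16.6 kcal/mol in electronic energy above the separated molecules at ωB97M-V/def2-TZVP//B3LYP-D3(BJ)/def2-SVP in the gas phase. The blind forecast of 17.0 kcal/mol for the barrier in electronic energy above the separated molecules at ωB97M-V/def2-TZVP//B3LYP-D3(BJ)/def2-SVP in the gas phase was 0.4 kcal/mol too high, which counts as a hit. For the far side of the step, the blind forecast of -40.0 kcal/mol for the reaction energy in electronic energy between the separate, relaxed molecules of the two sides at ωB97M-V/def2-TZVP//B3LYP-D3(BJ)/def2-SVP in the gas phase was 3.9 kcal/mol too high.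

Is that the only number you may call the barrier? Walk through the kinds of energy. With zero-point energy you get a barrier of 18.7 kcal/mol in electronic energy with zero-point energy above the separated molecules at ωB97M-V/def2-TZVP//B3LYP-D3(BJ)/def2-SVP in the gas phase. The enthalpy version is a barrier of 17.7 kcal/mol in enthalpy above the separated molecules at ωB97M-V/def2-TZVP//B3LYP-D3(BJ)/def2-SVP in the gas phase. The harmonic free energy comes out as a barrier of 32.3 kcal/mol in free energy (harmonic, 1 atm) above the separated molecules at ωB97M-V/def2-TZVP//B3LYP-D3(BJ)/def2-SVP in the gas phase. Treat the low modes after Grimme and the calculation has a barrier of 32.8 kcal/mol in free energy (low modes after Grimme, 1 atm) above the separated molecules at ωB97M-V/def2-TZVP//B3LYP-D3(BJ)/def2-SVP in the gas phase. The standard state of a free energy for dissolved species is a fixed concentration of one mole per litre for every species, in place of a fixed pressure. With that state you read a barrier of 30.9 kcal/mol in free energy (low modes after Grimme, 1 M) above the separated molecules at ωB97M-V/def2-TZVP//B3LYP-D3(BJ)/def2-SVP in the gas phase.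

And from where do you count? The two partners can form a complex, and that is a second starting point, from which the same saddle point has a barrier of 18.1 kcal/mol in electronic energy above the complex of the two partners at ωB97M-V/def2-TZVP//B3LYP-D3(BJ)/def2-SVP in the gas phase.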